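The methyl member: `C/[CH:6]=[CH:9]/[CH:2]=[CH:8]/Cl.C[CH:5]=[O:1]>>C[C@H:6]1[CH:9]=[CH:2][C@@H:8](Cl)[O:1][C@@H:5]1C`

The trifluoromethyl member: `C/[CH:6]=[CH:9]/[CH:2]=[CH:8]/Cl.FC(F)(F)[CH:5]=[O:1]>>C[C@H:6]1[CH:9]=[CH:2][C@@H:8](Cl)[O:1][C@@H:5]1C(F)(F)F`

As drawn, from left to right, either reaction is a hetero-Diels-Alder reaction of a diene with a heterodienophile.

One change separates the two structures: the group on C5 is a methyl group in the methyl member and a trifluoromethyl group in the trifluoromethyl member. C5 is itself a reacting atom, the carbonyl carbon and one end of a new bond, so the group stands directly on the reacting framework. The carbonyl partner is acetaldehyde in the methyl member and trifluoroacetaldehyde in the trifluoromethyl member, with C5-O1 as the carbon-oxygen double bond in each. Both members share one diene: a chain of five carbons with C6-C9 and C2-C8 drawn as its double bonds, a methyl group on C6 and a chlorine on C8.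

For both members, two bonds form, C6-C5 and C8-O1, and the drawing shows no bond breaking outright. C5-O1, C6-C9 and C2-C8 each drop to a single bond, and C9-C2 rises to a double bond. Each product is a six-membered ring of O1, C5, C6, C9, C2 and C8, with three stereocentres as drawn. The chlorine now sits on a ring carbon bonded to the ring oxygen.

The energies in both media rest on the geometries optimised in the gas phase; a barrier means, for both members, the height above the separated molecules; every barrier below is an electronic energy at B3LYP-D3(BJ)/def2-SVP; gaps of 1.0 kcal/mol or less are left uncalled. The members are compared by their exo transition states, and the endo ones are left out.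

In the gas phase, the methyl member has a barrier of 23.6 kcal/mol and the trifluoromethyl member one of 12.8 kcal/mol: the two lie 10.8 kcal/mol apart, and the trifluoromethyl member has the lower barrier.

The barriers in a conductor-like polarizable continuum model of acetonitrile are 24.8 kcal/mol for the methyl member and 13.4 kcal/mol for the trifluoromethyl member; between the two lies a gap of 11.4 kcal/mol, the trifluoromethyl member being the lower.

Going from the gas phase to the conductor-like model of acetonitrile, the barrier of the methyl member moves by +1.2 kcal/mol, that of the trifluoromethyl member by +0.6 kcal/mol: the gap (the trifluoromethyl member's barrier less the methyl member's) goes from -10.8 kcal/mol to -11.4 kcal/mol and so moves by 0.6 kcal/mol.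

Over 501 counted pairs, made of 513 reactions of this class, the median size of a barrier's move is 0.9 kcal/mol, that of a gap's move 0.6 kcal/mol; 1.3 kcal/mol or less holds for eight of ten gaps; of the 350 pairs whose gap is called in the gas phase, the order is kept in the conductor-like model of acetonitrile by 322, turned round by none and too close to call for 28; this pair is one of those counted.

As for a further pair of this class, the gap in the conductor-like model of acetonitrile is estimated as the gap in the gas phase, plus or minus 1.3 kcal/mol in eight cases of ten; the barriers themselves move somewhat further: 0.9 kcal/mol in the median against 0.6 kcal/mol, less than twice as far; none of these numbers says how accurate the continuum model is.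

With 0.6 kcal/mol, the move of this pair's gap lies within the 1.3 kcal/mol that eight of ten keep; the pair's order holds: the trifluoromethyl member has the lower barrier in the gas phase and in the conductor-like model of acetonitrile.

How often such an estimate holds was counted on some computed cases of the class; for further cases it may hold less often.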